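Groups at the reacting atoms, straight from the drawing: `COC(OC)[C@@H:8](C)[C:6](=O)[CH:3]=[N+:1]=[N-:2]>>COC(OC)[C@@H:8](C)[CH:3]=[C:6]=O.[N:1]#[N:2]`.

As drawn, from left to right, this step is a Wolff rearrangement.

The reactant is a diazo ketone. C3 carries one hydrogen and the diazo unit, with N1 bonded to it and N2 at the terminus; formally N1 is positive and N2 negative. C6 is the carbonyl carbon, bonded to C3 on one side and C8 on the other. C8 is a stereocentre bearing a hydrogen, a methyl group and a dimethoxymethyl group, whose carbon has two methoxy groups and a hydrogen on it.

Now the changes. C3-N1 breaks, and N1 and N2 leave as a nitrogen molecule, with N1-N2 as its triple bond. C8-C6 breaks and C8-C3 forms. The organic product is a ketene: C6-C3 rises to a double bond, C6 now carries C3 and the oxygen by double bonds, and C3 bears C8 and its hydrogen.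

Electronic energies in the gas phase, barriers from the reactant at its lowest located minimum; both levels on geometries from B3LYP-D3(BJ)/def2-SVP.

The barrier of this step: 43.2 kcal/mol at B3LYP/def2-SVP; 43.4 kcal/mol at B3LYP-D3(BJ)/def2-SVP; the move, +0.2 kcal/mol.

Its class, 107 steps computed alike, has a median of 0.0 kcal/mol for that change, with eight of ten from -0.8 kcal/mol to +0.7 kcal/mol: this step lies inside that span.

In the median the class hardly moves, by 0.0 kcal/mol: what matters is the allowance; for a next step of this class computed alike, add the class's median to its barrier at B3LYP/def2-SVP and allow 0.8 kcal/mol either way for the barrier at B3LYP-D3(BJ)/def2-SVP: the sum lay that near in eight of ten or more of the steps counted.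

This step's own barriers, 43.2 kcal/mol at B3LYP/def2-SVP and 43.4 kcal/mol at B3LYP-D3(BJ)/def2-SVP, differ by 0.2 kcal/mol; with the median added the sum reads 43.2 kcal/mol and misses by 0.2 kcal/mol: within the allowance.

This step is itself among the 107 steps counted. B3LYP-D3(BJ)/def2-SVP puts this step's barrier too high: on the same geometries ωB97M-V/def2-TZVP gives 32.8 kcal/mol.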